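How far is the barrier of this step corrected, and what margin do I keep on a further step of its kind: `C[CH2:9][C:7](=[O:1])/[C:5](N)=N\O>>[O+:1]#[C-:7].C[CH2:9]/[C:5](N)=N\O`?

Begin with the drawing. The reactant `C[CH2:9][C:7](=[O:1])/[C:5](N)=N\O` has a ketone carbon, C7, double-bonded to O1. C7 has two carbon neighbours: C9, the methylene end of an ethyl group, and C5. C5 bears an amino group and a double bond to the nitrogen of a hydroxyimino group.

A carbon-carbon bond forms, two carbon-carbon bonds break and a carbon-oxygen double bond becomes a triple bond: this step and the other members of its class, steps that start from one molecule, taken from two public data sets and computed anew, share this pattern of bonds. For the class it counts which bonds change and which of them share an atom, nothing else in the molecule; no member has more than 10 non-hydrogen atoms.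

Now put the labels on those changes. C7 is the carbon that departs: C9-C7 breaks and C5-C7 breaks, so C7 ends up bonded to O1 alone. C7-O1 rises to a triple bond, and the small product is carbon monoxide, `[C-:7]#[O+:1]`, with a formal positive charge on O1 and a formal negative charge on C7. The two carbons that held C7 between them are joined by a new bond: C9-C5 forms, and C5 now bears the ethyl group directly in `C[CH2:9]/[C:5](N)=N\O`. At the saddle point, three of the four labelled atoms, C5, C7 and C9, form a ring, and O1 lies outside it.

In this class one molecule passes through the saddle point; level, geometries and harmonic frequencies: B3LYP-D3(BJ)/def2-SVP, gas phase; both barriers count from the minimum at the reactant end of the path. The zero-point energy is the vibrational energy left at absolute zero; the saddle point's share less the starting point's is added to the electronic barrier. For this step the calculation gives 86.5 kcal/mol in electronic energy and 82.5 kcal/mol with zero-point energy: its correction is -4.0 kcal/mol. Counted over 36 of the class's steps, the correction has a median of -3.2 kcal/mol; the middle four fifths reach from -4.1 kcal/mol to -2.7 kcal/mol; the step told here lies inside that range. For a further step of the class: its electronic barrier less 3.2 kcal/mol, margin 0.9 kcal/mol: enough in at least four of five counted steps. Checked on this step itself: 83.3 kcal/mol from the rule, 82.5 kcal/mol from the calculation, a distance of 0.8 kcal/mol, inside the margin.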